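Look at what sits on the reacting atoms in `C[C:5]#[N+:2][N-:3]/[CH:4]=[N:8]/c1cccc(Cl)c1>>C[c:5]1[n:2][n:3][cH:4][n:8]1-c1cccc(Cl)c1`, and you will see a methyl group on C5 and a chlorophenyl group on N8, its chlorine meta to the ring carbon bonded to N8. C4, in the same chain, carries one hydrogen. The step drawn here, read from left to right, is a ring closure of an N-imidoyl nitrile imine to a 4H-1,2,4-triazole. What does the reactant give you to work with? It is an open chain of five atoms, running C5, N2, N3, C4, N8. C5 is triply bonded to N2, which has the formal positive charge; N3 has the formal negative charge and a single bond to C4; and C4 is doubly bonded to N8. Which bond has to form? You join the two ends of the chain: C5-N8 forms. What happens to the other bonds? In a Kekulé drawing of the product, C5-N2 drops to a double bond, N3-C4 rises to a double bond and C4-N8 drops to a single bond. The product is a neutral five-membered ring, and N8 now bears C5, C4 and the chlorophenyl group. On geometries from B3LYP-D3(BJ)/def2-SVP throughout: electronic energies in the gas phase, with barriers from the reactant at its lowest located minimum. The barrier of this step: 6.1 kcal/mol at B3LYP-D3(BJ)/def2-SVP; 4.7 kcal/mol at ωB97M-V/def2-TZVP; the move, -1.4 kcal/mol. In its class 65 steps are computed alike, median move -1.1 kcal/mol; between -1.8 kcal/mol and -0.8 kcal/mol fall eight of ten moves: this step lies inside that span. The class's median added to the barrier at B3LYP-D3(BJ)/def2-SVP estimates the barrier at ωB97M-V/def2-TZVP for a next step computed alike, 0.7 kcal/mol being the allowance: eight of ten or more of the counted steps lay inside. This step's own barriers, 6.1 kcal/mol at B3LYP-D3(BJ)/def2-SVP and 4.7 kcal/mol at ωB97M-V/def2-TZVP, differ by 1.4 kcal/mol; once the median is added the distance is 0.3 kcal/mol (the sum: 5.0 kcal/mol): within the allowance. This step is itself among the 65 steps counted.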